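`C[C:4](=O)[CH:3](C)[NH:5][NH:2]C`

A methyl group sits on each of C3, C4 and N2 in `C[C:4](=O)[CH:3](C)[NH:5][NH:2]C>>C/[N:2]=[NH+:5]\[CH-:3]C.C[CH:4]=O`. A class here gathers steps in which the same bonds change; in this step a carbon-hydrogen bond forms, a carbon-carbon bond breaks, a hydrogen-nitrogen bond breaks and a nitrogen-nitrogen single bond becomes a double bond; its fellow members are steps that start from one molecule, from a public data set, recomputed here. For the class it counts which bonds change and which of them share an atom, nothing else in the molecule; no member has more than 10 non-hydrogen atoms.

What else stands at the reacting atoms? C4 is the carbonyl carbon of a ketone. C3, next to it, bears one hydrogen and the nitrogen N5, which bears one hydrogen and is bound to N2. N2 bears H2. The chain on C3 is a methylhydrazine unit.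

Which bonds change between these atoms? C3-C4 breaks, N2-H2 breaks, and C4-H2 forms: H2 crosses from N2 to C4. At the saddle point C3, C4, H2, N2 and N5 form a ring of five atoms.

What is new in the products? The step gives two molecules. C4, with the former H2 in the place of C3, is the carbonyl carbon of the aldehyde `CC=O`. The other molecule is `C[CH-:3]/[NH+:5]=[N:2]\C`. Its N5-N2 rises to a double bond, with a formal positive charge on N5 and a formal negative charge on C3. N2 now bears only its methyl group beside that double bond.

The geometries come from B3LYP-D3(BJ)/def2-SVP; the barriers, electronic energies in the gas phase, count from the minimum at the reactant end of the path. From B3LYP-D3(BJ)/def2-SVP to ωB97M-V/def2-TZVP this step's barrier goes from 59.7 kcal/mol to 68.0 kcal/mol: by +8.3 kcal/mol. Among the 57 steps of its class computed alike the median move is +7.3 kcal/mol; between +5.9 kcal/mol and +8.8 kcal/mol lie eight of ten: this step lies inside that span. For a next step computed alike expect the barrier at ωB97M-V/def2-TZVP within 1.5 kcal/mol of its barrier at B3LYP-D3(BJ)/def2-SVP plus the class's median: eight of ten or more of the counted steps lay inside. This step's own two misses: 8.3 kcal/mol with nothing added, 1.0 kcal/mol with the median added (67.0 kcal/mol against 68.0 kcal/mol); the second is within the allowance. This step is itself among the 57 steps counted.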